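In `[CH:4]#[N+:9][O-:7].CO[C:1]1=[CH:8]CCCC1>>CO[C@:1]12CCCC[C@H:8]1[CH:4]=[N:9][O:7]2`, the methoxy group stands on C1, a carbon of the six-membered ring of `CO[C:1]1=[CH:8]CCCC1`, and C1 is doubly bonded to C8, which carries one hydrogen and a ring methylene. In `[CH:4]#[N+:9][O-:7]`, C4 carries one hydrogen and is triply bonded to N9, which carries a positive formal charge and is joined to O7, which carries the negative one. As drawn, from left to right, this step is a 1,3-dipolar cycloaddition of a nitrile oxide to an alkene. C4-C8 and O7-C1 are the two new bonds, C8-C1 drops to a single bond, and C4-N9 drops to a double bond. In the drawn product, C1 bears both the methoxy group and O7. At the saddle point the reacting atoms form a ring of five atoms. The saddle point and the minima on both sides were optimised at B3LYP-D3(BJ)/def2-SVP in the gas phase; every other level below is a single point on those geometries. How high is the barrier at the level of the optimisation? What does each of the other levels give for this saddle point, and how far does each number lie from the first?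

Energies are given in electronic energy at B3LYP-D3(BJ)/def2-SVP in the gas phase, unless something else is named, and a barrier is counted from the separated molecules. The calculation starts from a barrier in electronic energy above the separated molecules at B3LYP-D3(BJ)/def2-SVP in the gas phase that comes to 10.9 kcal/mol. The first of the single points gives a barrier in electronic energy above the separated molecules at B3LYP/6-31G(d)//B3LYP-D3(BJ)/def2-SVP in the gas phase that comes to 15.6 kcal/mol. Next comes a barrier in electronic energy above the separated molecules at B3LYP-D3(BJ)/6-31G(d)//B3LYP-D3(BJ)/def2-SVP in the gas phase that comes to 8.9 kcal/mol. The same structures carry a barrier in electronic energy above the separated molecules at M06-2X/6-31G(d)//B3LYP-D3(BJ)/def2-SVP in the gas phase that comes to 15.1 kcal/mol. Then comes a barrier in electronic energy above the separated molecules at PBE0-D3(BJ)/def2-SVP//B3LYP-D3(BJ)/def2-SVP in the gas phase that comes to 11.7 kcal/mol. The series closes with a barrier in electronic energy above the separated molecules at ωB97M-V/def2-TZVP//B3LYP-D3(BJ)/def2-SVP in the gas phase that comes to 17.4 kcal/mol.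

Now the two sides of the step as a whole. The product and the two starting molecules differ by a reaction energy in electronic energy between the separate, relaxed molecules of the two sides at B3LYP-D3(BJ)/def2-SVP in the gas phase that comes to -44.3 kcal/mol. The single points begin with a reaction energy in electronic energy between the separate, relaxed molecules of the two sides at B3LYP/6-31G(d)//B3LYP-D3(BJ)/def2-SVP in the gas phase that comes to -42.9 kcal/mol and a reaction energy in electronic energy between the separate, relaxed molecules of the two sides at B3LYP-D3(BJ)/6-31G(d)//B3LYP-D3(BJ)/def2-SVP in the gas phase that comes to -49.1 kcal/mol. Then come a reaction energy in electronic energy between the separate, relaxed molecules of the two sides at M06-2X/6-31G(d)//B3LYP-D3(BJ)/def2-SVP in the gas phase that comes to -55.7 kcal/mol and a reaction energy in electronic energy between the separate, relaxed molecules of the two sides at PBE0-D3(BJ)/def2-SVP//B3LYP-D3(BJ)/def2-SVP in the gas phase that comes to -50.5 kcal/mol. The series ends with a reaction energy in electronic energy between the separate, relaxed molecules of the two sides at ωB97M-V/def2-TZVP//B3LYP-D3(BJ)/def2-SVP in the gas phase that comes to -51.8 kcal/mol.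

How far does each barrier lie from that of the optimisation level? Taking the levels in the same sequence, going from B3LYP-D3(BJ)/def2-SVP to B3LYP/6-31G(d)//B3LYP-D3(BJ)/def2-SVP, in electronic energy in the gas phase, raises the barrier, counted from the separated molecules, by 4.7 kcal/mol. For the next one, going from B3LYP-D3(BJ)/def2-SVP to B3LYP-D3(BJ)/6-31G(d)//B3LYP-D3(BJ)/def2-SVP, in electronic energy in the gas phase, lowers the barrier, counted from the separated molecules, by 2.0 kcal/mol. Then, going from B3LYP-D3(BJ)/def2-SVP to M06-2X/6-31G(d)//B3LYP-D3(BJ)/def2-SVP, in electronic energy in the gas phase, raises the barrier, counted from the separated molecules, by 4.2 kcal/mol. After that, going from B3LYP-D3(BJ)/def2-SVP to PBE0-D3(BJ)/def2-SVP//B3LYP-D3(BJ)/def2-SVP, in electronic energy in the gas phase, moves the barrier, counted from the separated molecules, by 0.8 kcal/mol, which counts as about the same. Finally, going from B3LYP-D3(BJ)/def2-SVP to ωB97M-V/def2-TZVP//B3LYP-D3(BJ)/def2-SVP, in electronic energy in the gas phase, raises the barrier, counted from the separated molecules, by 6.5 kcal/mol.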